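`FC(F)(F)[C:8]#[N+:1][O-:2].C/[N:4]=[CH:7]/CC(F)F`

One position varies here: C8, or rather the group it carries. Four groups get tried on it: trifluoromethyl, vinyl, methyl and chloro. The other reactant stays the same throughout.

I keep the trifluoromethyl reaction as my template, labels and all: `FC(F)(F)[C:8]#[N+:1][O-:2].C/[N:4]=[CH:7]/CC(F)F>>C[N:4]1[C:8](C(F)(F)F)=[N:1][O:2][C@@H:7]1CC(F)F`.

Reading the left side first. In `FC(F)(F)[C:8]#[N+:1][O-:2]`, C8 sits in a triple bond to N1, and N1 carries O2. Formally N1 is positive and O2 negative. In `C/[N:4]=[CH:7]/CC(F)F`, N4 is double-bonded to C7. N4 bears a methyl group of its own, which has nothing to do with the methyl member, and C7 bears a hydrogen and a two-carbon chain ending in two fluorines.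

Two bonds form, C8-N4 and O2-C7, and each reaches from one molecule to the other. The two ends of the chain C8, N1, O2 pair up with the two ends of N4-C7. N4-C7 drops to a single bond. C8-N1 is drawn triple on the left and double on the right.

The product is a ring of five atoms, in the order C8, N1, O2, C7, N4, with C8-N1 as the one double bond in that ring. C8 keeps its group, N4 keeps its methyl, and C7 keeps its hydrogen and its chain.

At the transition state the reacting atoms form a ring of five atoms, and this is the same in all four members. N4 is the atom that takes up the new bond at C8 in every case, and O2 is the one that takes up the new bond at C7.

What differs sits right on a reacting atom. The reactants to hold beside the template are `C=C[C:8]#[N+:1][O-:2]` for vinyl, `C[C:8]#[N+:1][O-:2]` for methyl and `[O-:2][N+:1]#[C:8]Cl` for chloro. Three of the groups reach C8 through a carbon atom, and the chloro group reaches it through chlorine. Among the three carbon groups, vinyl puts a carbon-carbon double bond next to the triple bond at C8. Trifluoromethyl and methyl both put a saturated carbon there, with three fluorines on the one and three hydrogens on the other. As drawn, that gives three groupings: chloro on its own, vinyl on its own, and the two saturated carbons as a pair.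

Open questions for the four: how high is each barrier? Which other quantity changes along with it: the reaction energy, how far the forming bonds have come, how evenly they change, or one of the two distances?

For everything below, the level is ωB97M-V/def2-TZVP//B3LYP-D3(BJ)/def2-SVP in the gas phase, the energies are given in electronic energy and a barrier is counted from the separated molecules, unless something else is named.

Trifluoromethyl against vinyl: the barrier in electronic energy above the separated molecules at ωB97M-V/def2-TZVP//B3LYP-D3(BJ)/def2-SVP in the gas phase for the trifluoromethyl member, 7.1 kcal/mol, and that for the vinyl member, 7.8 kcal/mol, are about the same. Adding methyl, the highest barrier in electronic energy above the separated molecules at ωB97M-V/def2-TZVP//B3LYP-D3(BJ)/def2-SVP in the gas phase in the series is 9.7 kcal/mol, for the methyl member. For chloro the calculation has a 6.2 kcal/mol barrier in electronic energy above the separated molecules at ωB97M-V/def2-TZVP//B3LYP-D3(BJ)/def2-SVP in the gas phase for the chloro member. The spread over the four comes to a range of 3.5 kcal/mol between the lowest and the highest value of the barrier in electronic energy above the separated molecules at ωB97M-V/def2-TZVP//B3LYP-D3(BJ)/def2-SVP in the gas phase in the series.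

The first candidate is the reaction energy: in rising order of the reaction energy in electronic energy between the separate, relaxed molecules of the two sides at ωB97M-V/def2-TZVP//B3LYP-D3(BJ)/def2-SVP in the gas phase: the chloro member, -55.9 kcal/mol; the trifluoromethyl member, -50.6 kcal/mol; the methyl member, -46.9 kcal/mol; the vinyl member, -44.4 kcal/mol.

Does the reaction energy go along with the barrier here?

Among the four members, in three of the four pairs that differ in both, the lower barrier in electronic energy above the separated molecules at ωB97M-V/def2-TZVP//B3LYP-D3(BJ)/def2-SVP in the gas phase goes with the lower reaction energy between the separate, relaxed molecules of the two sides, in the other one with the higher.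

By bond order is meant the Wiberg bond order in the IAO basis, at B3LYP-D3(BJ)/def2-SVP.

How far have the two forming bonds come at the transition state? The transition state is early in all four members. Taking the members in the sequence used above, the two forming bonds have made 20% of their change in bond order on average at the transition state of the trifluoromethyl member, and the two forming bonds have made 23% of their change in bond order on average at the transition state of the vinyl member. For the remaining pair, the two forming bonds have made 24% of their change in bond order on average at the transition state of the methyl member, and the two forming bonds have made 19% of their change in bond order on average at the transition state of the chloro member.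

Now the trifluoromethyl member alone. Which of its two new bonds has come further? C8-N4 is further along than O2-C7 at the transition state of the trifluoromethyl member. Bond by bond, C8-N4 has covered 32% of the way to its product bond order at the transition state of the trifluoromethyl member, and O2-C7 has covered 7% of the way to its product bond order.

How evenly do the two bonds change across the four members? In rising order of the synchronicity at the transition state: the trifluoromethyl member, 0.35; the chloro member, 0.62, and the vinyl member, 0.65, about the same; the methyl member, 0.72.

Then the two distances at the transition state, one for each new bond. In rising order of the length of C8-N4 at the transition state: the trifluoromethyl member, 1.94 Å; the methyl member, 2.01 Å, and the vinyl member, 2.02 Å, about the same; the chloro member, 2.06 Å.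

Does the C8-N4 distance go along with the barrier?

Among the four members, in two of the three pairs that differ in both, the lower barrier in electronic energy above the separated molecules at ωB97M-V/def2-TZVP//B3LYP-D3(BJ)/def2-SVP in the gas phase goes with the longer C8-N4 distance at the transition state, in the other one with the shorter: the two do not go one way together; in one further pair the barrier differs though that distance does not.

Now the other new bond. In rising order of the length of O2-C7 at the transition state: the methyl member, 2.46 Å; the vinyl member, 2.53 Å; the chloro member, 2.65 Å; the trifluoromethyl member, 3.11 Å.

And the O2-C7 distance, does it go along with the barrier?

Among the four members, in every pair that differs in both, the lower barrier in electronic energy above the separated molecules at ωB97M-V/def2-TZVP//B3LYP-D3(BJ)/def2-SVP in the gas phase goes with the longer O2-C7 distance at the transition state.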